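The forecaster saw the structures and the bonds that change; it saw no calculated number. The reaction as drawn is `n1c(cnc2ccccc21)N[c:5]1cc(CCC(=O)O)c[cH:4][cH:7]1.[CH3:6]>>n1cc(N[C:5]2[C@H:7]([CH3:6])[CH:4]=CC(CCC(O)=O)=C2)nc2ccccc21`. The change drawn is an addition of a small carbon radical to a carbon of a six-membered aromatic ring. In the reactant C7 is a ring carbon bearing hydrogen, bonded to C4 and C5, and C5 carries the nitrogen that links the ring to the quinoxaline group. In the product C7 bears the methyl group. C7-C6 forms, and C7-C5 and C4-C7 each drop to a single bond.

The forecaster reasoned that the methyl radical was small and reactive but not strongly polar. It reasoned that addition to an unactivated benzene ring would have an electronic barrier of its own. The forecaster judged that the new carbon-carbon sigma bond would outweigh the lost ring stabilisation and that the transition state should be early. The ring should be only slightly distorted there, and the forming bond should be long. The forecaster expected the spin of the adduct to spread over C5, C4 and the ring carbon bearing the propanoic acid chain. Spin on C5 should gain from the nitrogen lone pair and the heteroaryl group, which would lower the electronic barrier relative to benzene. The remote acid chain should play almost no part. The forecaster argued that joining two species into one would cost translational and rotational entropy and add to the free energy barrier. An early transition state should keep some of that entropy through soft modes, but the penalty should remain. The forecaster concluded that these terms would fix the free energy barrier and that C7-C6 would be long at the saddle point.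

Energies come next, and the zero is the separate molecules, in gas-phase free energy (298 K, 1 atm, low modes treated after Grimme). The source of both energies and geometries is a neural network potential named OrbMol v2. The climb to the transition state comes out as a 17.9 kcal/mol barrier. The blind guess of 16.0 kcal/mol for the barrier was 1.9 kcal/mol too low. The step as a whole carries a -4.5 kcal/mol reaction energy between the isolated, relaxed molecules of the two sides. The path was followed from a single starting conformer.

Now the geometry around C7. The reactant has C7-C5 of length 1.39 Å at the start of the path and C4-C7 at 1.39 Å at the reactant end. The transition state has a C7-C5 separation of 1.42 Å in the transition state and C4-C7 at 1.41 Å in the transition structure. The product has C7-C5 at 1.50 Å at the product end, C4-C7 at 1.50 Å at the product end and C7-C6 at 1.54 Å at the product end. The forming bond at the transition state shows C7-C6 of length 2.20 Å at the saddle. The guess of 2.28 Å for C7-C6 ended up 0.08 Å too long. The potential stands in for ωB97M-V with def2-TZVPD. To match DFT on similar steps, the energy of the separated reactants was raised by four tenths of a kcal/mol.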